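On the left of `C/C(Cl)=C(/[NH+:6]1CCC1)[O-:9].[OH2:3]>>C/C(Cl)=C(/[N:6]1CCC1)[OH:9].[OH2:3]`, N6 carries H6 and a formal positive charge, and the carbon bonded to N6 also carries O9 with a formal negative charge. That carbon is double-bonded to a second carbon, which bears a chlorine atom and a methyl group. The ring that holds the nitrogen has four atoms. The second molecule on the left is a water molecule, and its O3 carries H3. On the right, the formal charges are gone: O9 carries the former H3, and O3 carries the former H6. Four bonds change: H6-O3 forms, O9-H3 forms, H6-N6 breaks and O3-H3 breaks. The step drawn here, read from left to right, is a proton transfer step of an addition of a nitrogen nucleophile to a heterocumulene (the proton moves in the zwitterion over one relay molecule).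

How high is the saddle point of this step? Which kind of energy gives that height, and from which starting point is it counted? Throughout, what follows is electronic energy at ωB97M-V/def2-TZVP on geometries from B3LYP-D3(BJ)/ma-def2-SVP (with p functions on hydrogen) in a conductor-like polarizable continuum model of water, with each barrier counted from the separated molecules, wherever nothing else is named; the geometries were optimised in that medium too. Electronic energy comes first: the step has a 6.2 kcal/mol barrier above the separated molecules, in electronic energy at ωB97M-V/def2-TZVP//B3LYP-D3(BJ)/ma-def2-SVP (with p functions on hydrogen) in a conductor-like polarizable continuum model of water. Zero-point energy is the next term, and with it the step shows a 5.1 kcal/mol barrier above the separated molecules, in electronic energy with zero-point energy at ωB97M-V/def2-TZVP//B3LYP-D3(BJ)/ma-def2-SVP (with p functions on hydrogen) in a conductor-like polarizable continuum model of water. The enthalpy of activation is the enthalpy of the transition state minus that of the starting species, with zero-point and thermal energy included. For this step the calculation arrives at a 3.6 kcal/mol barrier above the separated molecules, in enthalpy at ωB97M-V/def2-TZVP//B3LYP-D3(BJ)/ma-def2-SVP (with p functions on hydrogen) in a conductor-like polarizable continuum model of water. The free energy brings a 15.4 kcal/mol barrier above the separated molecules, in free energy (harmonic, 1 atm) at ωB97M-V/def2-TZVP//B3LYP-D3(BJ)/ma-def2-SVP (with p functions on hydrogen) in a conductor-like polarizable continuum model of water. The treatment of the low modes then yields a 15.3 kcal/mol barrier above the separated molecules, in free energy (low modes after Grimme, 1 atm) at ωB97M-V/def2-TZVP//B3LYP-D3(BJ)/ma-def2-SVP (with p functions on hydrogen) in a conductor-like polarizable continuum model of water. The standard state is the remaining setting, and the harmonic treatment there comes to a 13.5 kcal/mol barrier above the separated molecules, in free energy (harmonic, 1 M) at ωB97M-V/def2-TZVP//B3LYP-D3(BJ)/ma-def2-SVP (with p functions on hydrogen) in a conductor-like polarizable continuum model of water. The same standard state with the low modes after Grimme yields a 13.4 kcal/mol barrier above the separated molecules, in free energy (low modes after Grimme, 1 M) at ωB97M-V/def2-TZVP//B3LYP-D3(BJ)/ma-def2-SVP (with p functions on hydrogen) in a conductor-like polarizable continuum model of water.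

From where else can the count begin? All of these barriers start at the separated molecules. The complex that the two partners form is a second starting point, and from it the step has a 9.0 kcal/mol barrier above the complex of the two partners, in electronic energy at ωB97M-V/def2-TZVP//B3LYP-D3(BJ)/ma-def2-SVP (with p functions on hydrogen) in a conductor-like polarizable continuum model of water. The free energy counted from that complex comes to a 6.4 kcal/mol barrier above the complex of the two partners, in free energy (low modes after Grimme, 1 atm) at ωB97M-V/def2-TZVP//B3LYP-D3(BJ)/ma-def2-SVP (with p functions on hydrogen) in a conductor-like polarizable continuum model of water. Between the two starting points, counted from the complex of the two partners the barrier in electronic energy at B3LYP-D3(BJ)/ma-def2-SVP (with p functions on hydrogen) in a conductor-like polarizable continuum model of water is 3.6 kcal/mol higher than counted from the separated molecules. One caution: in a basis of this size each partner borrows the other's basis functions once the two are close, which lowers the complex and the transition state by a few kcal/mol against the separated molecules (basis-set superposition).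

Where does the step lead? The step has a reaction energy that comes to -2.4 kcal/mol between the minima at the two ends of the path, in electronic energy at ωB97M-V/def2-TZVP//B3LYP-D3(BJ)/ma-def2-SVP (with p functions on hydrogen) in a conductor-like polarizable continuum model of water. The path shows a reaction energy that comes to -0.9 kcal/mol between the minima at the two ends of the path, in electronic energy at B3LYP-D3(BJ)/ma-def2-SVP (with p functions on hydrogen) in a conductor-like polarizable continuum model of water.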